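How high is the barrier to turning this amide? Start with the drawing. `n1([C@@H]2C[CH2:2][N:5]([C:8](=[O:9])[C@H:6]([NH2:1])[CH2:7]C(C)C)[CH2:3]2)[n:4]c(-c2ccc(cc2)Oc2ccccc2)c2c(N)ncnc21` The moving part is C8-N5, which joins the carbonyl carbon C8 to the ring nitrogen N5. What happens here is a rotation around the bond from carbon to nitrogen of a tertiary amide. The ring methylenes C2 and C3 both sit on N5, and the fused heteroaryl system hangs from the ring carbon beside C3. On the other side of the carbonyl, C6 carries the amine and the isobutyl arm, which begins at C7. A neural network potential named OrbMol v2 gave both energies and geometries. The forecaster saw the structures, the kind of step and a remark on the starting form, and no number.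

The forecaster took C8-N5 for a partial double bond and reasoned that turning it broke the donation of the nitrogen lone pair into the carbonyl. In the gas phase, with nothing around the polar ground state to stabilise it, the forecaster began from the full price of a simple tertiary amide. Features beside the axis then seemed to pull that price down slightly: the branched C6 crowded the ring methylene next to it, and twisting released part of that strain. At the saddle, N5 was expected to pyramidalise and free its lone pair, letting the amine hydrogen H1 lean toward it in a weak stabilising contact, while the electron-withdrawing amine helped a little. The rotamers seemed to differ only in which methylene faced O9, with the heteroaryl group remote from the axis, and the forecaster placed the end nearly level, a touch above the start, as folding contacts could offset the extra crowding near C6. Finally, the forecaster pictured C8-N5 stretching at the saddle as it lost its double-bond character.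

Now for the calculation. The scale is gas-phase electronic energy, from the starting minimum. The profile climbs to a 17.9 kcal/mol barrier. One starting conformer underlies the barrier. Set against the forecast, the guess for the barrier, 15.5 kcal/mol, came out 2.4 kcal/mol too low. The end lies 3.5 kcal/mol above the start, which leaves a barrier of 14.4 kcal/mol for the way back. For end minus start the guess stood at 0.4 kcal/mol, 3.1 kcal/mol too low. Only one of the two paths over the top was calculated.

The structures tell the rest, beginning with the ring. C3 and C2 trade places: C3 is on the side of O9 in the first minimum, C2 in the second minimum. The torsion angle O9-C8-N5-C2 is about -165° in the first minimum, 61° at the saddle point and about 10° in the second minimum, and the torsion angle O9-C8-N5-C3 is about -15° in the first minimum, -60° at the transition state and about 170° in the second minimum. At the transition state C3 and C2 straddle the carbonyl plane and lean toward O9.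

Return now to the axis. C8-N5 measures 1.44 Å at the saddle, against 1.36 Å in the first minimum and 1.36 Å in the second minimum. For the axis at the saddle point the guess, 1.44 Å, equals what was computed. The sum of the three bond angles at N5 moves from 354° through about 335° at the transition state to 358°. In the first minimum C8-O9 is 1.22 Å, at the transition state 1.20 Å, in the second minimum 1.22 Å, and at the saddle point C8-C6 reads 1.52 Å; it is 1.53 Å in the first minimum and 1.53 Å in the second minimum.

Last, follow the amine hydrogen H1 and N4, a nitrogen of the fused heteroaryl system. In the first minimum the contact H1···N4 is 3.7 Å, at the transition state 3.7 Å, in the second minimum 2.3 Å. C6-C8 turns as well on the way: the dihedral angle C7-C6-C8-O9 is about -50° in the first minimum, -3° in the transition state and about 135° in the second minimum. OrbMol v2 was trained to match ωB97M-V with def2-TZVPD.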